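The forecaster thought of charge before anything else. What has to be known, then, is what the structures hold. The step as drawn is `[CH2:4]=[O+:2][O-:7].COC[C:6](C)=[CH2:8]>>COC[C@@:6]1(C)[CH2:4][O:2][O:7][CH2:8]1`. The step drawn here, read from left to right, is a 1,3-dipolar cycloaddition of a carbonyl oxide to an alkene. Partner A is `[CH2:4]=[O+:2][O-:7]`, which bears O2, C4 and O7, and partner B is `[CH2:8]=[C:6](C)COC`, which bears C6 and C8. Partner A carries formal charges on its two oxygens, positive on O2 and negative on O7, and C4 is joined to O2 by a double bond. In partner B the carbon C6 bears a methyl group and a methoxymethyl group, and C8 is a bare methylene end joined to C6 by a double bond. Two bonds form, C4-C6 and O7-C8. The product holds a five-membered ring with two adjacent oxygens.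

What could someone with only these drawings say about the saddle point? The forecaster reasoned that O7 would be the nucleophilic end of the dipole and C4 its electrophilic end. It expected O7 to attack C8 as the more electrophilic alkene carbon, a ranking that is probably mistaken, since the bare methylene end of such an alkene is usually the nucleophilic one. The forecaster argued that the two groups on C6 would stabilize positive charge at that carbon, so O7-C8 should be well advanced at the saddle point while C4-C6 should trail it. The forecaster expected the O7-C8 distance to be clearly shorter than the C4-C6 distance. The forecaster judged the dipole highly reactive, and it expected a small frontier gap to an ordinary alkene, so the barrier above the complex of the two partners should be low. It expected an early saddle point, since little of the ring geometry should yet be in place and the exothermic ring closure should pull the saddle point toward the reactants.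

Before any height means anything, its zero must be fixed. What follows is electronic energy at ωB97M-V/def2-TZVP on geometries from B3LYP-D3(BJ)/def2-SVP in the gas phase wherever nothing else is named, with each barrier counted from the complex of the two partners. How high is the pass above that zero? The calculation gives a barrier of 4.2 kcal/mol in electronic energy above the complex of the two partners at ωB97M-V/def2-TZVP//B3LYP-D3(BJ)/def2-SVP in the gas phase. The blind forecast of 7.0 kcal/mol for the barrier in electronic energy above the complex of the two partners at ωB97M-V/def2-TZVP//B3LYP-D3(BJ)/def2-SVP in the gas phase came out 2.8 kcal/mol too high.

What lies on the far side of the pass? Beyond it comes a reaction energy of -63.8 kcal/mol in electronic energy between the minima at the two ends of the path at ωB97M-V/def2-TZVP//B3LYP-D3(BJ)/def2-SVP in the gas phase. Is there a resting point on the way to the ring? The path has a single stage.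

What does the saddle point cost each partner in deformation? The electronic distortion energy of partner A at B3LYP-D3(BJ)/def2-SVP in the gas phase, 4.1 kcal/mol, and that of partner B, 3.3 kcal/mol, are about the same. Opposite those two costs stands an electronic interaction energy of -14.1 kcal/mol between the two distorted partners at the transition state at B3LYP-D3(BJ)/def2-SVP in the gas phase.

Now the shape of the saddle point, bond by bond, beginning with the carbon-carbon contact. The optimised structure has C4-C6 at 2.40 Å at the transition state. The forecast of 2.50 Å for C4-C6 came out 0.10 Å too long, which counts as a hit. For the oxygen-carbon contact the saddle point shows O7-C8 at 2.37 Å. The forecast of 2.05 Å for O7-C8 came out 0.32 Å too short. What scale are these distances read on? Beside them stand C4-C6 at 1.55 Å at the product end of the path and O7-C8 at 1.41 Å.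

Length is one measure and bond order is another. By bond order is meant the Wiberg bond order in the IAO basis, by charge the IAO charge, at B3LYP-D3(BJ)/def2-SVP. How far have the two forming bonds come? The bond order of C4-C6 at the transition state, 0.22, and that of O7-C8, 0.21, are about the same. C4-C6 has covered 20% of the way to its product bond order at the transition state, and O7-C8 has covered 19% of the way to its product bond order. On average the two forming bonds stand at 19% of their change in bond order. The bonds drawn double in the partners are next: the saddle point shows a bond order of 1.42 for C4-O2 and a bond order of 1.66 for C6-C8. Where does the saddle point stand on the path? The blind forecast that the transition state would be early holds: the saddle point is early.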